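In `C[CH:7](C)[CH3:4].N/[N:5]=[CH:3]\N>>C[C:7](C)=[CH2:4].N[NH:5][CH2:3]N`, C7-H7 and C4-H4 have to break, while H7-C3 and H4-N5 have to form. What does that do to the heavy atoms? C7-C4 rises to a double bond, and C3-N5 drops to a single bond. So H7 and H4 both leave `C[CH:7](C)[CH3:4]` and both end up on `N/[CH:3]=[N:5]\N`, the former H7 on C3 and the former H4 on N5, and the products are `C=C(C)C` and `NCNN`.

What has to be known about the path between them? The calculation locates a saddle point, and at that saddle point the reacting atoms form a ring of six atoms: C7, H7, C3, N5, H4 and C4. The saddle point and the minima on both sides were optimised at B3LYP-D3(BJ)/def2-SVP; every other level here is a single point on those geometries.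

A barrier is a barrier at some level, so three questions stand open. How high is it at the level of the geometry? How far does the number differ at each other level? And what is the reaction energy at each?

Energies are given in electronic energy at B3LYP-D3(BJ)/def2-SVP in the gas phase, unless something else is named, and a barrier is counted from the separated molecules. For the optimised saddle point, the calculation gives a barrier of 55.5 kcal/mol in electronic energy above the separated molecules at B3LYP-D3(BJ)/def2-SVP in the gas phase. Set side against side, the step has a 22.1 kcal/mol reaction energy in electronic energy between the separate, relaxed molecules of the two sides at B3LYP-D3(BJ)/def2-SVP in the gas phase.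

Next comes a single point on those geometries. The saddle point then comes out with a barrier of 63.7 kcal/mol in electronic energy above the separated molecules at M06-2X/def2-TZVP//B3LYP-D3(BJ)/def2-SVP in the gas phase. For the reactants and products, the calculation reports a 19.2 kcal/mol reaction energy in electronic energy between the separate, relaxed molecules of the two sides at M06-2X/def2-TZVP//B3LYP-D3(BJ)/def2-SVP in the gas phase. How far is that barrier from the first number? Going from B3LYP-D3(BJ)/def2-SVP to M06-2X/def2-TZVP//B3LYP-D3(BJ)/def2-SVP, in electronic energy in the gas phase, raises the barrier, counted from the separated molecules, by 8.3 kcal/mol.

One more single point on those geometries remains. Here the saddle point carries a barrier of 64.4 kcal/mol in electronic energy above the separated molecules at ωB97M-V/def2-TZVP//B3LYP-D3(BJ)/def2-SVP in the gas phase. The step here has a 19.5 kcal/mol reaction energy in electronic energy between the separate, relaxed molecules of the two sides at ωB97M-V/def2-TZVP//B3LYP-D3(BJ)/def2-SVP in the gas phase. And the distance from the first number? Going from B3LYP-D3(BJ)/def2-SVP to ωB97M-V/def2-TZVP//B3LYP-D3(BJ)/def2-SVP, in electronic energy in the gas phase, raises the barrier, counted from the separated molecules, by 8.9 kcal/mol.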